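`Cc1ccc(C[C:6]#[CH:4])cc1.C1CO[BH:2]O1`

Good morning. Let us start with the bonds you have to deal with today: C4-B2 forms, C6-H2 forms, and B2-H2 breaks. Here is the step as drawn: `Cc1ccc(C[C:6]#[CH:4])cc1.C1CO[BH:2]O1>>Cc1ccc(C/[CH:6]=[CH:4]/[B:2]2OCCO2)cc1`. Take the left side slowly. In the alkyne, C4 and C6 are the two carbons of the triple bond. C4 is the terminal carbon and carries one hydrogen of its own. C6 carries a methylene group, and that methylene group joins the alkyne to a benzene ring with a methyl group at the opposite ring position.

Now the other molecule. Its ring has five members: one boron, two oxygens and two carbons. B2 is that boron, bonded to both oxygens and to H2. What do you find on the right side? B2 is bonded to C4 and still holds both oxygens, the former H2 is bonded to C6, and C4 and C6 are joined by a double bond. Each carbon of the triple bond has gained one new partner: C4 has B2, C6 has the former H2.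

As drawn, from left to right, this step is a hydroboration of an alkyne by a free monomeric borane, boron and hydrogen adding to one side over four centres.

You will want numbers now, so here are the terms we use. Energies are given in electronic energy at B3LYP-D3(BJ)/def2-SVP in the gas phase and a barrier is counted from the complex of the two partners, unless something else is named. Also, by bond order is meant the Wiberg bond order in the IAO basis.

Walk along the path from the reactant end. Look at three distances: B2 to C4, H2 to C6, and B2 to H2. 25% of the way along the stretch of the path in which the bonds change, the electronic energy at B3LYP-D3(BJ)/def2-SVP in the gas phase lies 30.0 kcal/mol above the complex of the two partners; C4-B2 measures 1.99 Å (bond order 0.31), C6-H2 measures 2.11 Å (0.01), B2-H2 measures 1.22 Å (0.88).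

Where does the transition state lie? The transition state comes at 43% of the stretch of the path in which the bonds change. And how do C4-B2, C6-H2 and B2-H2 stand at that spot? 43% of the way along the stretch of the path in which the bonds change, the electronic energy at B3LYP-D3(BJ)/def2-SVP in the gas phase lies 38.4 kcal/mol above the complex of the two partners; C4-B2 measures 1.74 Å (bond order 0.56), C6-H2 measures 1.71 Å (0.16), B2-H2 measures 1.27 Å (0.67).

How high is the pass? The calculation finds a barrier that comes to 38.4 kcal/mol above the complex of the two partners, in electronic energy at B3LYP-D3(BJ)/def2-SVP in the gas phase. Right beside it stands a barrier that comes to 38.6 kcal/mol above the complex of the two partners, in electronic energy at ωB97M-V/def2-TZVP//B3LYP-D3(BJ)/def2-SVP in the gas phase.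

Is this transition state early or late? Early or late is judged here by the bond orders: on average the three forming and breaking bonds have come 34% of their way at the transition state (early under 40%, late over 60%), which makes it early; the place on the way, in per cent of the stretch, is a second measure. The path runs in one stage.

Walk on, and watch H2 with its two neighbours B2 and C6. 50% of the way along the stretch of the path in which the bonds change, the electronic energy at B3LYP-D3(BJ)/def2-SVP in the gas phase lies 35.5 kcal/mol above the complex of the two partners; C4-B2 measures 1.67 Å (bond order 0.68), C6-H2 measures 1.50 Å (0.33), B2-H2 measures 1.32 Å (0.51). Note that the point at 50% of that stretch is not the path's end: its energy stands 80.3 kcal/mol above the minimum at the product end of the path. Across the step you have a -44.8 kcal/mol reaction energy between the minima at the two ends of the path, in electronic energy at B3LYP-D3(BJ)/def2-SVP in the gas phase.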